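Right, I begin with the drawing: `C[C:8](=[CH2:5])[CH-:3][N+:2](c1cccnc1)=[CH2:6]>>C[C:8]1=[CH:3][N:2](c2cccnc2)[CH2:6][CH2:5]1`. On the left, C8 carries a methyl group and is double-bonded to C5, a methylene end. C3 stands next to C8 and holds one hydrogen and the formal negative charge. N2 stands next to C3 and holds the formal positive charge. N2 also carries a pyridine ring, bonded through a ring carbon, and it is double-bonded to C6, the second methylene end. So the chain runs C5, C8, C3, N2, C6. C5 and C6 stand at its two ends, with three atoms between them. That much I take as fixed.

The step drawn here, read from left to right, is a 1,5-electrocyclisation of a C-vinyl azomethine ylide.

On the right, the two methylene ends are joined. The product has a five-membered ring, and both formal charges are gone. The pyridine ring stays on the nitrogen, and the methyl group stays on its carbon. C8 and C3 remain neighbours, and N2 remains bonded to both C3 and C6. The ring holds one carbon-carbon double bond, between C3 and C8.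

I write down the bookkeeping. C6-C5 forms, and it is the one new bond. C3-C8 rises to a double bond. N2-C6 drops to a single bond. C8-C5 drops to a single bond. The drawing shows no bond that breaks.

I fix the terms now, and then I walk the path. What follows is electronic energy at B3LYP-D3(BJ)/def2-SVP in the gas phase wherever nothing else is named, with each barrier counted from the minimum at the reactant end of the path. The bond orders are of Wiberg's kind, in the IAO basis and the charges are IAO charges. The path has a single stage.

I watch C6 and C5, the two methylene ends. At 2% of the stretch of the path in which the bonds change the electronic energy at B3LYP-D3(BJ)/def2-SVP in the gas phase is 4.1 kcal/mol above the minimum at the reactant end of the path, with C6-C5 at 2.94 Å (bond order 0.20).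

Where does the transition state lie? The transition state is reached at 39% of the stretch of the path in which the bonds change.

How high does it stand? The calculation gives a barrier of 8.0 kcal/mol above the minimum at the reactant end of the path, in electronic energy at B3LYP-D3(BJ)/def2-SVP in the gas phase. Beside it stands a barrier of 8.2 kcal/mol above the minimum at the reactant end of the path, in electronic energy at ωB97M-V/def2-TZVP//B3LYP-D3(BJ)/def2-SVP in the gas phase.

How far has the bond change come there? Judged by how far the bond change has come at the transition state, 30% (under 40% early, over 60% late), the transition state is early; the per cent of the stretch says where it lies on the way, which is another measure.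

Where along the stretch does the new bond C6-C5 reach its midway mark? C6-C5 is half changed at 53% of the stretch of the path in which the bonds change.

I return to C6-C5. At 96% of the stretch of the path in which the bonds change the electronic energy at B3LYP-D3(BJ)/def2-SVP in the gas phase is 26.8 kcal/mol below the minimum at the reactant end of the path, with C6-C5 at 1.78 Å (bond order 0.95). The point at 96% of that stretch is not the path's end: its energy stands 19.8 kcal/mol above the minimum at the product end of the path. The step carries a -46.6 kcal/mol reaction energy between the minima at the two ends of the path, in electronic energy at B3LYP-D3(BJ)/def2-SVP in the gas phase.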